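Notes on this step, structures before anything else: `COc1ccc([C@@H]([CH:1]=[CH2:5])/C=C/c2c(cc(cc2)Cl)Cl)c(OC)c1.C1C([C:4]#[N+:2][O-:8])CCCC1>>c1c(c(cc(Cl)c1)Cl)/C=C/[C@H]([C@@H:1]1[CH2:5][C:4](C2CCCCC2)=[N:2][O:8]1)c1ccc(cc1OC)OC`. C5 is a methylene end, carrying two hydrogens and nothing else. C1 carries one hydrogen and is joined to a stereogenic carbon, and that carbon holds three things: a hydrogen, a phenyl ring with two methoxy groups, and a second alkene that leads to a dichlorophenyl ring. This second alkene is drawn unchanged on both sides. In the other reactant, C4 bears the cyclohexyl ring and is triply bonded to N2. N2 has the formal plus charge and O8 the formal minus charge.

The reaction is a cycloaddition of a nitrile oxide to a terminal alkene.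

The product carries a five-membered ring. Its atoms are C1, C5, C4, N2 and O8, in that ring order. The pairing can be read directly off the drawing: the carbon end of the cyclohexyl nitrile oxide goes onto the methylene end, and the oxygen goes onto the substituted carbon. C5-C4 forms and C1-O8 forms. C5-C1 falls to a single bond. C4-N2 is drawn triple in the reactant and double in the product.

What is open? How long are the forming bonds at the saddle point? Which of them has the higher bond order there? What do the bonds of the reactants look like in that same structure? Which partner gives electrons? How high does the barrier lie, and where does the step finish?

A note on terms: GFN2-xTB provided charges and Wiberg bond orders. The energies and coordinates rest on the neural network potential OrbMol v2. The potential was trained to match ωB97M-V/def2-TZVPD. Geometries and energies both carry a correction from a small network taught on related steps at the potential's target DFT level.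

The optimised transition state has C5-C4 of length 2.17 Å and C1-O8 at 2.29 Å in the transition structure. Against these stand C5-C4 at 1.51 Å at the product end and C1-O8 at 1.44 Å at the path's end.

Now the bond orders of the new bonds: the saddle point shows a C5-C4 bond order of 0.27 in the transition structure and a C1-O8 bond order of 0.18. The bonds present in the reactants appear in the same structure with a C5-C1 bond order of 1.69, a C4-N2 bond order of 2.11 and an N2-O8 bond order of 1.36.

And the electrons? The substrate has given up electron density at the transition state, and the cyclohexyl nitrile oxide has taken up electron density at the saddle point.

On to the energies: barriers are counted from the isolated molecules, as gas-phase electronic energy.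

How high is it, then? In the calculation the reactants face a barrier that comes to 10.6 kcal/mol. The barrier belongs to one starting conformer.

And the balance of the step? The calculation closes it with a reaction energy that comes to -52.4 kcal/mol between the separate, relaxed molecules of the two sides.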